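Question: how does the methyl group of `Cn1ncoc1=O` travel from nitrogen to oxygen to give `COc1nnco1`, and where on that path does the energy peak?

Start with the drawing, `c1n[n:5]([CH3:2])[c:6](=[O:7])o1>>c1n[n:5][c:6]([O:7][CH3:2])o1`. The reactant is a five-membered ring that holds two neighbouring nitrogen atoms, one ring oxygen and two carbons. N5 carries the methyl carbon C2 and is bonded to the ring carbon C6. C6 bears the exocyclic oxygen O7 through a double bond and has the ring oxygen as its other neighbour. In the product the methyl group sits on O7 as a methoxy group, and N5 has no substituent outside the ring. Thus C2-N5 breaks and C2-O7 forms. In the drawings C6-O7 drops to a single bond, and N5-C6 rises to a double bond. The reacting atoms C2, N5, C6 and O7 make up a ring of four atoms at the transition state.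

What would one expect from these structures alone? The forecaster reasoned that a methyl group has no lone pair and no pi system to help it across. It pictured a saddle point in which the methyl carbon would be bonded weakly to N5 and O7 at once. The forecaster argued that only one carbon separates the two ends, so that overlap should be poor and the barrier should be that of a thermally difficult unassisted alkyl shift between heteroatoms. The forecaster thought that both bond changes belong to one event at the migrating carbon, so that breaking and forming should run together. It expected the methyl carbon to stand about midway between the two heteroatoms at the top, which would make the transition state central. The forecaster judged that no intermediate could exist, so that the path should run in one stage.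

Now follow the path from the reactant end. Two conventions come in here: the level is B3LYP-D3(BJ)/def2-SVP in the gas phase and the energies are given in electronic energy, unless something else is named; a barrier is counted from the minimum at the reactant end of the path; charges are IAO charges and bond orders are Wiberg bond orders in the IAO basis.

The thing to look at near the start of the stretch is where C2 stands between its two partners: 3% into the stretch of the path in which the bonds change, the electronic energy at B3LYP-D3(BJ)/def2-SVP in the gas phase stands at 36.5 kcal/mol above the minimum at the reactant end of the path; C2-O7 is 2.50 Å long (bond order 0.01), C2-N5 is 1.72 Å long (0.88).

Where does the energy peak? In the calculation, the transition state comes at 54% of the stretch of the path in which the bonds change. The top of the path corresponds to a barrier of 85.0 kcal/mol in electronic energy above the minimum at the reactant end of the path at B3LYP-D3(BJ)/def2-SVP in the gas phase. A single-point energy on the same geometries yields a barrier of 85.0 kcal/mol in electronic energy above the minimum at the reactant end of the path at ωB97M-V/def2-TZVP//B3LYP-D3(BJ)/def2-SVP in the gas phase. The blind forecast of 58.0 kcal/mol for the barrier in electronic energy above the minimum at the reactant end of the path at B3LYP-D3(BJ)/def2-SVP in the gas phase came out 27.0 kcal/mol too low.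

As for the place of the saddle point, the blind forecast that the transition state would be central holds: judged by how far the bond changes have come, the transition state is central.

Beyond the top, look again at the two distances from C2 and at the bond orders that go with them: 73% into the stretch of the path in which the bonds change, the electronic energy at B3LYP-D3(BJ)/def2-SVP in the gas phase stands at 73.9 kcal/mol above the minimum at the reactant end of the path; C2-O7 is 1.96 Å long (bond order 0.66), C2-N5 is 2.37 Å long (0.11).

Turning to the sequence of the two bonds: the blind forecast that the two bonds would change together along the path has the numbers leaning against it: the bond orders put the breaking of C2-N5 ahead of the forming of C2-O7, though not by enough on every measure for a firm call.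

On the shape of the profile, the forecast that the path would run in one stage holds: the path runs in one stage.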